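Start with what the forecaster could see: the structures, the bonds that change, the level, the medium and the question asked. What could it not see? It saw no number of the calculation. You get the same view now: `c1cc(NCc2sc(cn2)Cl)[c:8](c2cnsc21)[Cl:6].c1c(cc[c:3]([O-:7])c1)F>>c1[c:3]([O:7][c:8]2c(NCc3ncc(Cl)s3)ccc3c2cns3)ccc(c1)F.[Cl-:6]`.

As drawn, the step is an attack of an anionic nucleophile at an aromatic carbon that bears a halogen.

Two things can be read off the drawing. C8-O7 forms and C8-Cl6 breaks, and the chlorine leaves as chloride. In the substrate C8 carries the chlorine, and the neighbouring ring carbon carries the secondary amino group.

How high should the barrier be? The forecaster reasoned that attack on C8 would push negative charge onto the ring positions ortho and para to it. It expected that charge to flow on to the nitrogen of the fused ring. The forecaster argued that the amino group should work against this charge. It judged the ring moderately activated. The forecaster thought the phenoxide a stabilized nucleophile, and it reasoned that this should disfavor a low barrier. The forecaster also expected the oxygen to lose part of its attraction to the amino hydrogen at the saddle point. The forecaster concluded with one figure for the barrier.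

And what should the transition state look like? The forecaster reasoned that a moderately activated ring and a stabilized phenoxide should give a carbon-oxygen bond that is largely formed. It expected the carbon-chlorine bond to be stretched moderately beyond its normal length.

Now you can open the calculation. The origin of energies and geometries is OrbMol v2, which is a neural network potential. The measure is gas-phase electronic energy, from the complex of the two partners, where nothing else is named.

So how high is the climb? The step has a barrier that comes to 20.6 kcal/mol. The blind forecast of 23.0 kcal/mol for the barrier proved 2.4 kcal/mol too high. One initial conformer stands behind the barrier.

And the energy of the whole step? Here you find a reaction energy of -20.9 kcal/mol from start to end of the path, with the products together as one complex.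

Turn next to the bonds. Bond orders (Wiberg) and charges were taken from GFN2-xTB. What does the saddle point look like in these terms? It has C8-O7 with a bond order of 0.48 in the transition state, C8-Cl6 with a bond order of 0.89 and C3-O7 with a bond order of 1.19.

Now take the lengths, beginning with the new bond. The optimised product has a C8-O7 length of 1.38 Å in the path's last minimum, and the saddle point shows C8-O7 measuring 1.80 Å in the transition structure. The forecast of 1.87 Å for C8-O7 lay 0.07 Å too long.

What about the bond to chlorine? The reactant has C8-Cl6 of length 1.73 Å at the path's reactant end, and the saddle point shows C8-Cl6 measuring 1.80 Å at the saddle. The guess of 2.10 Å for C8-Cl6 turned out 0.30 Å too long. The potential was fitted to ωB97M-V/def2-TZVPD. The energy of the saddle point was lowered by three tenths of a kcal/mol, to match DFT on like steps.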